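Notes to self on what "the barrier" means for this cycloaddition: `Fc1cccc([N:7]=[N+:8]=[N-:2])c1.C[C:9]1=[CH:6]C1>>C[C@:9]12C[C@H:6]1[N:2]=[N:8][N:7]2c1cccc(F)c1`. Read off the drawing: N7 carries the fluorophenyl ring, N8 is the central nitrogen with the formal positive charge, and N2 is the terminal nitrogen with the formal negative charge. In the three-membered ring, C9 bears the methyl group and C6 bears only hydrogen. Two bonds form, N7-C9 and N2-C6, and the reacting atoms make a ring of five atoms at the transition state. The product `C[C@]12C[C@H]1N=NN2c1cccc(F)c1` keeps the three-membered ring, now fused to the new five-membered one.

The forecaster reasoned that the double bond of the small ring is bent away from its ideal geometry, so that pyramidalising C6 and C9 should cost little distortion. It therefore expected an easy climb compared with an ordinary alkene. For the reaction energy the forecaster argued that trading a pi bond and a dipole for two sigma bonds should release a lot, and that the relaxation of the small ring should add to this.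

Convention for what comes next: the level is ωB97M-V/def2-TZVP//B3LYP-D3(BJ)/def2-SVP in the gas phase and the energies are given in electronic energy, unless something else is named; a barrier is counted from the separated molecules. The saddle point then stands for a 15.0 kcal/mol barrier in electronic energy above the separated molecules at ωB97M-V/def2-TZVP//B3LYP-D3(BJ)/def2-SVP in the gas phase. On the height of the climb, the blind forecast of 12.0 kcal/mol for the barrier in electronic energy above the separated molecules at ωB97M-V/def2-TZVP//B3LYP-D3(BJ)/def2-SVP in the gas phase lies 3.0 kcal/mol under the calculated value. The overall change comes out as a -54.4 kcal/mol reaction energy in electronic energy between the separate, relaxed molecules of the two sides at ωB97M-V/def2-TZVP//B3LYP-D3(BJ)/def2-SVP in the gas phase. The blind forecast of -55.0 kcal/mol for the reaction energy in electronic energy between the separate, relaxed molecules of the two sides at ωB97M-V/def2-TZVP//B3LYP-D3(BJ)/def2-SVP in the gas phase lies 0.6 kcal/mol under the calculated value and counts as a hit.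

Now the kind of energy. For the zero-point term, going from electronic energy to electronic energy with zero-point energy at B3LYP-D3(BJ)/def2-SVP in the gas phase moves the barrier, counted from the separated molecules, by 0.8 kcal/mol, which counts as about the same. For the thermal term, going from electronic energy to enthalpy at B3LYP-D3(BJ)/def2-SVP in the gas phase moves the barrier, counted from the separated molecules, by 0.3 kcal/mol, which counts as about the same. The harmonic free energy is a 27.9 kcal/mol barrier in free energy (harmonic, 1 atm) above the separated molecules at ωB97M-V/def2-TZVP//B3LYP-D3(BJ)/def2-SVP in the gas phase. The treatment after Grimme lets each vibration's entropy lie between that of a harmonic oscillator and that of a free rotor, closer to the rotor the softer the vibration, while zero-point energy and enthalpy stay harmonic. With it the same saddle point means a 28.8 kcal/mol barrier in free energy (low modes after Grimme, 1 atm) above the separated molecules at ωB97M-V/def2-TZVP//B3LYP-D3(BJ)/def2-SVP in the gas phase. Changing the standard state as well yields a 26.9 kcal/mol barrier in free energy (low modes after Grimme, 1 M) above the separated molecules at ωB97M-V/def2-TZVP//B3LYP-D3(BJ)/def2-SVP in the gas phase.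

Now the starting point of the count. From the other zero the calculation has a 20.0 kcal/mol barrier in electronic energy above the complex of the two partners at ωB97M-V/def2-TZVP//B3LYP-D3(BJ)/def2-SVP in the gas phase. At the geometry level, counted from the complex of the two partners the barrier in electronic energy at B3LYP-D3(BJ)/def2-SVP in the gas phase is 6.4 kcal/mol higher than counted from the separated molecules. One caution: in a basis of this size each partner borrows the other's basis functions once the two are close, which lowers the complex and the transition state by a few kcal/mol against the separated molecules (basis-set superposition).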